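Question: for the step `COc1cccc([C:4]2=[CH:6][C@@H:9]3O[C@H:7]2[CH:5]=[CH:8]3)c1>>COc1cccc(-[c:4]2[cH:6][cH:9]o[cH:7]2)c1.[CH:8]#[CH:5]`, how high is the barrier, how long are the two breaking bonds at the transition state, and where on the path does that transition state lie?

On seeing the structures, the forecaster reasoned that C7-C5 and C9-C8 would break in a single cyclic transition state, with no ionic intermediate to invoke. The forecaster pictured the six electrons of these two bonds and of the pi bond between C4 and C6 moving round one cycle, with the oxygen bridge ending up in the new ring.

The drawing supports a closer look at the atoms. The bicycle holds a six-membered ring of C4, C6, C9, C8, C5 and C7, and the oxygen atom bridges that ring between C9 and C7. C4 carries the methoxyphenyl group and is double-bonded to C6, while C5 and C8 share the other double bond. Once C9-C8 and C7-C5 break, the five-membered ring of C4, C6, C9, the oxygen atom and C7 is left as `COc1cccc(-c2ccoc2)c1`, and C5 and C8 leave as `C#C`. As drawn, from left to right, this step is a retro-Diels-Alder loss of an alkyne from a 7-oxanorbornadiene to a furan.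

C4 is bonded to C7, and this link carried the next step of the forecast. The forecaster mistakenly reasoned that radical or pi character developing at C7 could spread through the alkene between C4 and C6 into the aryl ring, which in fact sits on the middle carbon of that allyl unit and is only cross-conjugated. On that premise, C7-C5 should be the longer of the two breaking bonds at the transition state. The forecaster argued, also mistakenly, that C9 would have no such help from the unsubstituted C6 side, though it is radical character at C9 that can spread through the alkene into the aryl ring. It judged that the supposed effect at C7 would be slight because the aryl group would sit one atom removed from the breaking bond. The forecaster thought the same aryl group should lower the barrier by stabilizing the developing diene-like character. The forecaster expected the cost of releasing an unsubstituted alkyne to offset the gain from forming the furan ring, and it concluded that the step would end only mildly downhill. The forecaster concluded that a cycloreversion of this sort would place its transition state in the middle of the path.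

The answer now turns to the calculation, beginning with the geometry. The optimised structure has a C9-C8 distance of 1.55 Å at the reactant end of the path and a C7-C5 distance of 1.55 Å. The saddle point then shows a C9-C8 distance of 2.23 Å at the transition state; the forecast of 2.15 Å for C9-C8 is 0.08 Å shorter than the calculated value and counts as a hit. The second breaking bond stands at a C7-C5 distance of 2.10 Å, and the forecast of 2.25 Å for C7-C5 is 0.15 Å longer than the calculated value and counts as a hit. Side by side, C9-C8 at the transition state, 2.23 Å, is longer than C7-C5, 2.10 Å. The forecast that C7-C5 would be the longer bond does not hold.

This saddle point carries a single imaginary frequency of 558i cm-1, and the path runs in one stage. C9-C8 makes up 44% of the stretching of the two breaking bonds in the imaginary mode, and C7-C5 makes up 56% of the stretching of the two breaking bonds in the imaginary mode.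

To say how far the bonds have come, by bond order is meant the Wiberg bond order in the IAO basis, by charge the IAO charge, at B3LYP-D3(BJ)/def2-SVP. The breaking pair stands at a C9-C8 bond order of 0.36 at the transition state and a C7-C5 bond order of 0.42. Inside the ring that stays behind, the same structure has a C9-C6 bond order of 1.34, a C4-C7 bond order of 1.25 and a C6-C4 bond order of 1.47. Between the two departing carbons stands a C5-C8 bond order of 2.49. C9-C8 has made 63% of its change in bond order, and C7-C5 has made 57% of its change in bond order. On average the two breaking bonds stand at 60% of their change in bond order. The blind forecast that the transition state would be central holds: this is a central transition state.

The departing carbons also carry charge. The calculation sets C5 with a charge of -0.16 e at the reactant end of the path beside C5 with a charge of -0.21 e at the transition state. The same comparison for its partner places C8 with a charge of -0.16 e at the reactant end of the path beside C8 with a charge of -0.22 e at the transition state.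

What remains is the energy. Here the level is ωB97X-D/def2-TZVP//B3LYP-D3(BJ)/def2-SVP in the gas phase and the energies are given in electronic energy, unless something else is named; a barrier is counted from the minimum at the reactant end of the path. The overall step comes with an 11.7 kcal/mol reaction energy in electronic energy between the minima at the two ends of the path at ωB97X-D/def2-TZVP//B3LYP-D3(BJ)/def2-SVP in the gas phase. At this level and between these minima the step is uphill, so the forecast that it would end mildly downhill does not hold. The climb itself comes out as a barrier of 42.3 kcal/mol in electronic energy above the minimum at the reactant end of the path at ωB97X-D/def2-TZVP//B3LYP-D3(BJ)/def2-SVP in the gas phase. The blind forecast of 31.0 kcal/mol for the barrier in electronic energy above the minimum at the reactant end of the path at ωB97X-D/def2-TZVP//B3LYP-D3(BJ)/def2-SVP in the gas phase lies 11.3 kcal/mol under the calculated value.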